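`O=C(C(F)(F)F)[C:9]1=[CH:10][C:1](=[O:4])[C:7](=[O:8])[O:3]1>>O=C(C(F)(F)F)[C:9]([CH:10]=[C:1]=[O:4])=[O:3].[C-:7]#[O+:8]`

`CC(=O)N(C)[C:9]1=[CH:10][C:1](=[O:4])[C:7](=[O:8])[O:3]1>>CC(=O)N(C)[C:9]([CH:10]=[C:1]=[O:4])=[O:3].[C-:7]#[O+:8]`

Taken from left to right as drawn, the one reaction is a loss of carbon monoxide from a furan-2,3-dione to an alpha-oxoketene and so is the other.

The single change between the two structures is the group on C9: a trifluoroacetyl group in the trifluoroacetyl member, an acetyl(methyl)amino group in the acetyl(methyl)amino member. In each member the left-hand side is one molecule, a five-membered ring with two neighbouring carbonyl groups. The ring runs from O3 through C9, C10, C1 and C7 back to O3, with O4 on C1 and O8 on C7. The right-hand side is two molecules: carbon monoxide, made of C7 and O8, and an open chain in which O3 is a carbonyl oxygen on C9 and C10 joins C9 to the ketene end, C1 with O4.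

In both members O3-C7 and C7-C1 break, and the ring opens. No pair of atoms is newly joined on the right. O3-C9 rises to a double bond, C1-C10 rises to a double bond and C7-O8 rises to a triple bond, while C10-C9 drops to a single bond. The changed group sits directly on C9, an atom whose bonds change, on both sides. The trifluoroacetyl group is joined there through its carbonyl carbon, the acetyl(methyl)amino group through its nitrogen. On the left C9 is a ring atom; on the right it is a carbonyl carbon of the chain.

For both members the reaction energy is taken between the separate, relaxed molecules of the two sides, right-hand side less left-hand side; the reaction energies compared are electronic ones, for the gas phase; reactants and products keep the structures optimised at B3LYP-D3(BJ)/def2-SVP, at whichever level their energy is computed; two reaction energies within 1.0 kcal/mol of each other are too close to call; otherwise the more negative one is named as the lower.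

At B3LYP-D3(BJ)/def2-SVP the reaction energy of the trifluoroacetyl member is 14.4 kcal/mol and that of the acetyl(methyl)amino member 15.4 kcal/mol, 1.0 kcal/mol from each other: no lower member is named.

At B3LYP-D3(BJ)/def2-TZVP, 7.6 kcal/mol is computed as the reaction energy of the trifluoroacetyl member, 9.3 kcal/mol as that of the acetyl(methyl)amino member: a difference of 1.7 kcal/mol, and the trifluoroacetyl member lies lower.

Run the acetyl(methyl)amino member's reaction forwards and the trifluoroacetyl member's backwards, on paper: the energy of that exchange is the acetyl(methyl)amino member's reaction energy less the trifluoroacetyl member's.

The shifts from B3LYP-D3(BJ)/def2-SVP to B3LYP-D3(BJ)/def2-TZVP are -6.8 kcal/mol (the trifluoroacetyl member) and -6.1 kcal/mol (the acetyl(methyl)amino member): the difference goes from +1.0 kcal/mol to +1.7 kcal/mol, a change of 0.7 kcal/mol.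

Within the class (345 counted pairs from 238 reactions), signs aside, the median is 6.5 kcal/mol for a reaction energy's shift and 0.3 kcal/mol for a difference's change, and 0.7 kcal/mol bounds the change in eight pairs out of ten; of 200 pairs with a lower member at B3LYP-D3(BJ)/def2-SVP, that member is still the lower at B3LYP-D3(BJ)/def2-TZVP in 190, the other one in none, and the call is too close in 10; this pair was itself counted.

For a pair of the class that was not counted, take the difference as it stands at B3LYP-D3(BJ)/def2-SVP and use that value at B3LYP-D3(BJ)/def2-TZVP: eight pairs out of ten stay within 0.7 kcal/mol; of the 200 ranked pairs the ranking survives in 190; single reaction energies are shifted at least twice as much, 6.5 kcal/mol against 0.3 kcal/mol in the median; what is measured is the change of level, not the error of either level.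

This pair's own difference changes by 0.7 kcal/mol between the two settings, within the rule's 0.7 kcal/mol; the call is too close at B3LYP-D3(BJ)/def2-SVP; at B3LYP-D3(BJ)/def2-TZVP the lower reaction energy belongs to the trifluoroacetyl member.

How often such an estimate holds was counted on some computed cases of the class; for further cases it may hold less often.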